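`[CuH:3]<-1(<-[CH2:4]=[CH:1]1Cn1ncc2ccc(N/C(C)=C3\C(C=C(OC3=O)C)=O)cc12)<-[C]1N(c2c(C)cc(C)cc2C)C=CN1c1c(cc(C)cc1C)C`

Much of this copper complex comes through the step untouched: the carbene ring with its aryl groups on Cu3, and the side chain on C1. In that side chain, a methylene links C1 to a nitrogen of a fused bicyclic ring system, whose amino group leads on to a keto lactone ring. The step itself is `[CuH:3]<-1(<-[CH2:4]=[CH:1]1Cn1ncc2ccc(N/C(C)=C3\C(C=C(OC3=O)C)=O)cc12)<-[C]1N(c2c(C)cc(C)cc2C)C=CN1c1c(cc(C)cc1C)C>>[Cu:3]([CH2:4][CH2:1]Cn1c2c(cn1)ccc(c2)N/C(=C1\C(=O)C=C(OC1=O)C)C)<-[C]1N(C=CN1c1c(cc(cc1C)C)C)c1c(C)cc(C)cc1C`. In the starting complex Cu3 carries a dimesityl imidazolylidene carbene, together with H3 and the alkene C1-C4, which is held side-on. What happens here is the shift of a hydride from copper to the inner carbon of a bound alkene. As drawn, C1-H3 forms while Cu3-H3 and Cu3-C1 break, and the drawing ends with an alkyl group on the metal: C4 is a methylene carbon bonded to Cu3 and C1, and C1 carries the former H3, C4 and the side-chain methylene. A neural network potential named OrbMol v2 provided energies and geometries; the potential was trained to reproduce ωB97M-V/def2-TZVPD, and geometries and energies carry a correction from a small network, which learned at that level from related steps but from none that leave copper on the end carbon.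

The drawing leaves several matters open. Which way round does the addition run across the alkene? The direction of addition was set by the drawing and not found by the calculation, and the direction that puts Cu3 on C1 is not part of this account. Did any other part of the molecule enter the search? No other reactive group of the molecule was tried. Which spin state applies? All three points were calculated with paired spins, as a singlet.

What happens to the bonds on the metal on the way up? Cu3-H3 goes from 1.58 Å before the step to 1.63 Å in the transition state. Before the step Cu3-C1 is 2.05 Å, at the transition state 2.04 Å. How does the alkene respond? C1-C4 runs from 1.37 Å before the step to 1.44 Å in the transition state. How far along is the incoming hydrogen? At the transition state C1-H3 measures 1.56 Å. And after the step? Bond lengths at the end are not given, as too few were checked.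

What do the energies come to? The zero is the first minimum, with gas-phase electronic energy. The forward direction carries an activation barrier of 15.6 kcal/mol. One starting conformer stands behind the barrier. Counted from the start, the final form is 16.0 kcal/mol lower. The same profile gives an activation barrier of 31.6 kcal/mol for the way back. Do these figures include vibration? Zero-point energy is left out of the electronic energies, and a hydrogen moves in this step.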